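What happens to the bonds in `C[C@@:8](C(N)=O)([CH2:6][CH:4]=[CH2:2])[CH:9]=[CH2:7]>>C/[C:8](C(N)=O)=[CH:9]\[CH2:7][CH2:2][CH:4]=[CH2:6]`, and how high is the barrier of this step?

The bond to be made is C2-C7, and the bond to be broken is C6-C8. As drawn, from left to right, this step is a Cope rearrangement.

The reactant is an open-chain amide whose stereocentre, C8, bears four carbon substituents: a methyl group, the amide group, a vinyl group made of C9 and C7, and an allyl group attached through C6, with C4 at its centre and C2 at its end. C2 and C7 are terminal methylene carbons. C2-C4 drops to a single bond, and so does C9-C7. C4-C6 rises to a double bond, and C8-C9 rises to a double bond. The product is an open-chain amide with a new chain of two methylene carbons, C7 and C2. C6 is now a terminal methylene carbon, and C8, no longer a stereocentre, keeps its methyl and amide groups, with the methyl group cis to C7. At the saddle point, the reacting atoms form a ring of six atoms, a boat. The carbonyl group is s-trans, its oxygen on the side of its bond to C8 away from the forming double bond C8-C9.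

Measured from the reactant at its lowest located minimum, the two barriers share one level, B3LYP-D3(BJ)/def2-SVP in the gas phase, which also gave geometries and harmonic frequencies; in this class one molecule passes through the saddle point. Zero-point energy is what a molecule's vibrations keep at absolute zero; a barrier takes in its change from starting point to saddle point. This step's barrier is 37.4 kcal/mol in electronic energy and 35.9 kcal/mol with zero-point energy: a correction of -1.5 kcal/mol. 506 steps of the class are counted: their median correction is -1.1 kcal/mol, and four of five run from -1.5 kcal/mol to -0.5 kcal/mol; this step's correction lies at the lower end of that range. Taking 1.1 kcal/mol off the electronic barrier of each of these steps gave the one with zero-point energy to within 0.6 kcal/mol in at least four cases in five: the margin to keep. On this step the rule predicts 36.3 kcal/mol, the calculation finds 35.9 kcal/mol, 0.4 kcal/mol away, inside the margin. On the same geometries the more reliable ωB97M-V/def2-TZVP gives this step an electronic barrier of 46.2 kcal/mol.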